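`COC(OC)[C:1]#[N+:4][N-:10][C:8]1=[C:6]([CH3:3])CCC1`

Start at C1, the nitrile carbon. It carries a dimethoxymethyl group and a triple bond to N4, which has a formal positive charge. N4 is joined to N10, which has a formal negative charge, and N10 sits on C8. C8 has a double bond to C6, and C6 bears the methyl carbon C3, with H3 among its three hydrogens. Both alkene carbons belong to a five-membered ring. What do the two sides of the step look like? Here is the reaction: `COC(OC)[C:1]#[N+:4][N-:10][C:8]1=[C:6]([CH3:3])CCC1>>COC(OC)/[CH:1]=[N:4]/[N:10]=[C:8]1/CCC[C:6]1=[CH2:3]`.

The step drawn here, read from left to right, is a [1,6] shift of hydrogen from a methyl group, cis to the dipole on the far carbon of the vinyl group, to the nitrile carbon of an N-vinyl nitrile imine, giving an azine. This shift is one of two rival steps of this nitrile imine, and this calculation does not show it to beat the other, ring closure to a 4H-pyrazole.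

Now compare the two ends atom by atom. The H3-C1 bond forms and the H3-C3 bond breaks. C3-C6 rises to a double bond, C8-N10 rises to a double bond, C1-N4 drops from a triple to a double bond, and C6-C8 drops to a single bond. The methyl group has become a methylene end on the ring. So you have a hydrogen travelling from C3 to C1. How high is the saddle point on that route? From which zero do you count its height, and does the height move with the level of theory?

For the numbers in this case, the level is ωB97M-V/def2-TZVP//B3LYP-D3(BJ)/def2-SVP in the gas phase, the energies are given in electronic energy and a barrier is counted from the reactant at its lowest located minimum, unless something else is named. How high is the climb, then? The calculation gives a 22.9 kcal/mol barrier at ωB97M-V/def2-TZVP//B3LYP-D3(BJ)/def2-SVP in the gas phase, in electronic energy, above the reactant at its lowest located minimum.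

Now the starting point of the count. Only one molecule enters this step, so the zero lies on that molecule. The minimum at the reactant end of the path is a starting point of its own. Counting from there, you arrive at a 22.9 kcal/mol barrier at ωB97M-V/def2-TZVP//B3LYP-D3(BJ)/def2-SVP in the gas phase, in electronic energy, above the minimum at the reactant end of the path.

Next, keep the geometries and vary the level. On the geometries optimised at B3LYP-D3(BJ)/def2-SVP, the saddle point's and those of the minima on both sides, the barrier in electronic energy above the reactant at its lowest located minimum in the gas phase comes to 22.2 kcal/mol at B3LYP-D3(BJ)/def2-SVP, 22.2 kcal/mol at B3LYP-D3(BJ)/def2-TZVP, 23.1 kcal/mol at M06-2X/6-31G(d) and 22.9 kcal/mol at ωB97M-V/def2-TZVP. Take the level of the geometries as your reference: how far does the barrier move? From B3LYP-D3(BJ)/def2-SVP to B3LYP-D3(BJ)/def2-TZVP//B3LYP-D3(BJ)/def2-SVP the barrier, counted from the reactant at its lowest located minimum, moves by 0.0 kcal/mol: the two values count as about the same; both barriers are in electronic energy in the gas phase. With B3LYP-D3(BJ)/def2-SVP as the reference, M06-2X/6-31G(d)//B3LYP-D3(BJ)/def2-SVP moves the barrier, counted from the reactant at its lowest located minimum, by no more than 0.9 kcal/mol, in electronic energy in the gas phase: the two values count as about the same.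

Where does the step lead? The step has a reaction energy of -20.7 kcal/mol at B3LYP-D3(BJ)/def2-SVP in the gas phase, in electronic energy, between the minima at the two ends of the path. The path shows a reaction energy of -27.6 kcal/mol at ωB97M-V/def2-TZVP//B3LYP-D3(BJ)/def2-SVP in the gas phase, in electronic energy, between the minima at the two ends of the path.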